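`C#C[N:8](C)[CH2:2][NH:7][CH:6]=C`

The bonds to be made and broken stand on the labelled atoms N8, C2, N7 and C6 of `C#C[N:8](C)[CH2:2][NH:7][CH:6]=C>>[NH:7]=[CH2:2].C#C[N:8](C)[CH:6]=C`. The class of this step gathers steps that start from one molecule, drawn from a public data set and recomputed at one level, in each of which, as here, a carbon-nitrogen bond forms, two carbon-nitrogen bonds break and a carbon-nitrogen single bond becomes a double bond. The class takes in which changing bonds share an atom and leaves out all else in a structure; in size the members go up to 10 non-hydrogen atoms. The reactant is one open chain with no ring as drawn. At its centre lies the methylene carbon C2, which bears two hydrogens and links two nitrogens. N8, a tertiary nitrogen, carries a methyl group and an ethynyl group besides C2. N7, a secondary nitrogen, carries one hydrogen and, besides C2, a vinyl group. The inner carbon of that vinyl group is C6, which bears one hydrogen and a double bond to a terminal methylene carbon. N8-C6 is the new bond, and it joins the tertiary nitrogen to the vinyl carbon. N7-C6 breaks, and C2-N8 breaks. C2-N7 rises to a double bond. At the saddle point the reacting atoms N8, C2, N7 and C6 form a ring of four atoms. The step gives two molecules from one. One is methanimine, with two hydrogens on C2 and one on N7. The other is an amine in which N8 bears the methyl, ethynyl and vinyl groups. In this class one molecule passes through the saddle point; its barriers here are measured from the minimum at the reactant end of the path, at B3LYP-D3(BJ)/def2-SVP, on that level's own geometries and harmonic frequencies, the gas ideal at 1 atm, 298.15 K. A free energy of activation holds more than the electronic barrier: the changes in zero-point energy and thermal enthalpy, and the entropy change times minus the temperature. The electronic barrier of this step, 88.1 kcal/mol, becomes 87.8 kcal/mol in free energy: the correction amounts to -0.3 kcal/mol. 156 steps counted for the class: a median correction of -1.9 kcal/mol, four in five between -3.6 kcal/mol and -0.6 kcal/mol; this step's correction lies over that range. Taking 1.9 kcal/mol off the electronic barrier of each of these steps gave the one in free energy to within 1.7 kcal/mol in at least four cases in five: the margin to keep. 88.1 kcal/mol less 1.9 kcal/mol leaves 86.2 kcal/mol; computed: 87.8 kcal/mol; the gap, 1.6 kcal/mol, lies inside the margin; the margin is the longer of that range's two sides from the median, so a step beyond the end nearer the median can still lie inside it.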